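Bonds to make and break, read off `COC[C@H:4](C)[OH:3].C/[CH:9]=[N:6]/C>>COC[C:4](C)=[O:3].C[CH2:9][NH:6]C`: H4-C9 and H3-N6 form, H4-C4 and O3-H3 break. The step drawn here, read from left to right, is an uncatalysed transfer of two hydrogens from an alcohol to an imine.

The alcohol is `COC[C@H:4](C)[OH:3]`. Its carbinol carbon C4 is a stereocentre, drawn with one defined configuration, and it carries four different substituents: O3, H4, a methyl group and a methoxymethyl group. The ether oxygen of that last group is attached to the carbon next to C4; it bears no label, and its bonds stay as drawn. O3 is bonded to C4 and H3 and to nothing else.

The imine is `C/[CH:9]=[N:6]/C`. C9 carries a methyl group and one hydrogen, N6 carries a methyl group, and the double bond is drawn with those two methyl groups on opposite sides of C9-N6. Neither molecule has a formal charge, and neither has a ring.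

Each hydrogen has its own destination as drawn: the carbon-bound H4 goes to carbon C9, and the oxygen-bound H3 goes to nitrogen N6. C4-O3 rises to a double bond and C9-N6 drops to a single bond. The new molecules are the ketone `COC[C:4](C)=[O:3]`, whose C4 now bears a double-bonded O3 beside its methyl and methoxymethyl groups and is no stereocentre any more, and the secondary amine `C[CH2:9][NH:6]C`, whose C9 now bears the former H4 and whose N6 now bears the former H3.

Electronic energies in the gas phase, barriers from the separated molecules; both levels on geometries from B3LYP-D3(BJ)/def2-SVP. 20.3 kcal/mol at B3LYP-D3(BJ)/def2-SVP, 30.7 kcal/mol at ωB97M-V/def2-TZVP: this step's barrier moves by +10.4 kcal/mol between the two. In its class, 50 steps computed alike, the same change comes to +10.6 kcal/mol in the median and to between +10.3 kcal/mol and +12.3 kcal/mol in eight of ten: this step lies inside that span. The barrier at B3LYP-D3(BJ)/def2-SVP with the class's median added came within 1.7 kcal/mol of the barrier at ωB97M-V/def2-TZVP in eight of ten or more of these steps: allow for as much on a next step of the class. For this step the sum is 30.9 kcal/mol and the barrier at ωB97M-V/def2-TZVP 30.7 kcal/mol: 0.2 kcal/mol apart, within the allowance; taken as it is, the barrier at B3LYP-D3(BJ)/def2-SVP misses that at ωB97M-V/def2-TZVP by 10.4 kcal/mol; this step is itself among the 50 steps counted.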